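The forecaster in this case had limited material: the structures of both sides, the bonds that change, the level, the medium and the questions asked. Every energy and distance of the calculation stayed hidden from it. The reaction as drawn is `[CH:7]#[N+:8][NH-:5].CC(C)(C)[C:3]1=[CH:1]CCC1>>CC(C)(C)[C@@:3]12CCC[C@@H:1]1[CH:7]=[N:8][NH:5]2`. As drawn, from left to right, this step is a 1,3-dipolar cycloaddition of a nitrile imine to an alkene. Partner A is `[CH:7]#[N+:8][NH-:5]`, which bears N5, C7 and N8, and partner B is `CC(C)(C)[C:3]1=[CH:1]CCC1`, which bears C1 and C3.

The structures themselves show a good deal. Partner A is a three-atom chain running from C7 through N8 to N5, with a formal positive charge on N8 and a formal negative charge on N5. In partner B a double bond joins C1 and C3 within a five-membered carbon ring. C3 carries the tert-butyl group and C1 carries a hydrogen. In the drawn product C7-C1 and N5-C3 are new bonds. They close a second five-membered ring, fused to the first, and the tert-butyl group ends up on the ring-fusion carbon C3.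

From this the forecaster built three expectations. The forecaster reasoned that the tert-butyl group on C3 would make it hard for N5 to reach that carbon. It expected N5-C3 to be noticeably the longer of the two forming bonds at the transition state. For the barrier, the forecaster thought this parent dipole very reactive and its addition to simple alkenes intrinsically cheap. It reasoned that the approach of N5 to C3 would cost extra energy on top of that. The forecaster also reasoned that the step should be strongly exothermic because two new single bonds would form. It concluded that the transition state should lie early, with both forming bonds still long.

Turning to the computed path, along the path the bonds change in one stage. The saddle point on it has a single imaginary frequency of 349i cm-1. As for the motion across that point, C7-C1 makes up 76% of the stretching of the two forming bonds in the imaginary mode, and N5-C3 makes up 24% of the stretching of the two forming bonds in the imaginary mode. The optimised structure has C7-C1 at 2.24 Å at the transition state. The forecast of 2.15 Å for C7-C1 came out 0.09 Å too short, which counts as a hit. The other forming bond appears as N5-C3 at 2.63 Å. The forecast of 2.55 Å for N5-C3 came out 0.08 Å too short, which counts as a hit. At the far end of the path stand C7-C1 at 1.51 Å at the product end of the path and N5-C3 at 1.49 Å.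

Lengths describe where the atoms sit, and the electronic description comes next. The bond orders are of Wiberg's kind, in the IAO basis and the charges are IAO charges, at B3LYP-D3(BJ)/def2-SVP. The forming bonds show C7-C1 with a bond order of 0.27 at the transition state and N5-C3 with a bond order of 0.16. Among the bonds inherited from the reactants, the calculation has C7-N8 with a bond order of 2.09, C1-C3 with a bond order of 1.61 and N8-N5 with a bond order of 1.47. Expressed as progress, C7-C1 stands at 27% of its change in bond order, and N5-C3 stands at 17% of its change in bond order. The two forming bonds have made 22% of their change in bond order on average, with a synchronicity of 0.76 at the transition state. The blind forecast that the transition state would be early holds: the saddle point is early. Between the two molecules at this point, partner A has taken up 0.05 e of charge at the transition state, and partner B has given up 0.05 e of charge at the transition state.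

That leaves the energies. Energies are given in electronic energy at ωB97M-V/def2-TZVP//B3LYP-D3(BJ)/def2-SVP in the gas phase and a barrier is counted from the separated molecules, unless something else is named. Across the whole step the calculation gives a reaction energy of -68.7 kcal/mol at ωB97M-V/def2-TZVP//B3LYP-D3(BJ)/def2-SVP in the gas phase, in electronic energy, between the separate, relaxed molecules of the two sides. The climb to the saddle point comes out as a barrier of 8.1 kcal/mol at ωB97M-V/def2-TZVP//B3LYP-D3(BJ)/def2-SVP in the gas phase, in electronic energy, above the separated molecules. The blind forecast of 14.0 kcal/mol for the barrier in electronic energy above the separated molecules at ωB97M-V/def2-TZVP//B3LYP-D3(BJ)/def2-SVP in the gas phase came out 5.9 kcal/mol too high.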